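`CC(C)(C)[S@@:7](=[O:5])[S:4][CH2:8]c1ccc(F)cc1`

What is the barrier of the step below, and how does its number depend on the kind of energy and the level of theory? A tert-butyl group sits on S7, which carries O5 by a double bond and is bonded to S4. S4 is bonded to C8, a benzylic carbon that bears H8 and a para-fluorophenyl ring. The reaction as drawn is `CC(C)(C)[S@@:7](=[O:5])[S:4][CH2:8]c1ccc(F)cc1>>CC(C)(C)[S:7][OH:5].Fc1ccc([CH:8]=[S:4])cc1`.

As drawn, from left to right, this step is a syn elimination of a thiosulfinate over five centres, giving a thiocarbonyl compound and a sulfenic acid.

H8-O5 forms, while H8-C8 and S4-S7 break. C8-S4 rises to a double bond, and S7-O5 drops to a single bond. At the transition state the reacting atoms form a ring of five atoms.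

The forecaster reasoned that a sulfur-sulfur bond would break more easily than a carbon-sulfur bond. It expected the benzylic position to weaken the carbon-hydrogen bond and to support the new carbon-sulfur double bond. It judged the fluorinated ring to be roughly neutral electronically. The forecaster concluded that these features should ease the barrier. For the reaction energy, the forecaster reasoned that the new oxygen-hydrogen bond would be strong. It thought that the carbon-sulfur pi bond would be weak and that S7-O5 would lose its polar double-bond character. The forecaster concluded that the fragmentation should be uphill in electronic energy.

For the energies that come next, unless the sentence names something else, read every energy as electronic energy at ωB97M-V/def2-TZVP on geometries from B3LYP-D3(BJ)/def2-SVP in the gas phase and every barrier as measured from the reactant at its lowest located minimum. The step has a 25.1 kcal/mol barrier in electronic energy above the reactant at its lowest located minimum at ωB97M-V/def2-TZVP//B3LYP-D3(BJ)/def2-SVP in the gas phase. The blind forecast of 27.0 kcal/mol for the barrier in electronic energy above the reactant at its lowest located minimum at ωB97M-V/def2-TZVP//B3LYP-D3(BJ)/def2-SVP in the gas phase proved 1.9 kcal/mol too high, which counts as a hit.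

With the zero-point term included, the calculation finds a 21.6 kcal/mol barrier in electronic energy with zero-point energy above the reactant at its lowest located minimum at ωB97M-V/def2-TZVP//B3LYP-D3(BJ)/def2-SVP in the gas phase. Enthalpy comes next, with a 21.3 kcal/mol barrier in enthalpy above the reactant at its lowest located minimum at ωB97M-V/def2-TZVP//B3LYP-D3(BJ)/def2-SVP in the gas phase.

The free energy of activation is the free-energy difference between the saddle point and the reactant, the quantity that enters a rate expression. The harmonic treatment yields a 22.0 kcal/mol barrier in free energy (harmonic, 1 atm) above the reactant at its lowest located minimum at ωB97M-V/def2-TZVP//B3LYP-D3(BJ)/def2-SVP in the gas phase. At the other standard state the step has a 22.0 kcal/mol barrier in free energy (harmonic, 1 M) above the reactant at its lowest located minimum at ωB97M-V/def2-TZVP//B3LYP-D3(BJ)/def2-SVP in the gas phase. Treating the low modes after Grimme gives a 21.9 kcal/mol barrier in free energy (low modes after Grimme, 1 atm) above the reactant at its lowest located minimum at ωB97M-V/def2-TZVP//B3LYP-D3(BJ)/def2-SVP in the gas phase. The standard state of the last entry in this series brings a 21.9 kcal/mol barrier in free energy (low modes after Grimme, 1 M) above the reactant at its lowest located minimum at ωB97M-V/def2-TZVP//B3LYP-D3(BJ)/def2-SVP in the gas phase.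

Now the level of theory, on unchanged geometries. In the calculation, the barrier in electronic energy above the reactant at its lowest located minimum in the gas phase, always with the saddle point and the minima on both sides as optimised at B3LYP-D3(BJ)/def2-SVP, comes to 14.9 kcal/mol at B3LYP-D3(BJ)/def2-SVP, 21.1 kcal/mol at ωB97X-D/6-311+G(d,p), 25.3 kcal/mol at ωB97X-D/def2-TZVP and 25.1 kcal/mol at ωB97M-V/def2-TZVP. From B3LYP-D3(BJ)/def2-SVP to ωB97X-D/6-311+G(d,p)//B3LYP-D3(BJ)/def2-SVP the barrier, counted from the reactant at its lowest located minimum, rises by 6.2 kcal/mol; both barriers are in electronic energy in the gas phase. In the same way, from B3LYP-D3(BJ)/def2-SVP to ωB97X-D/def2-TZVP//B3LYP-D3(BJ)/def2-SVP the barrier, counted from the reactant at its lowest located minimum, rises by 10.4 kcal/mol; both barriers are in electronic energy in the gas phase.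

The step leads to the two products. The path ends with a 14.3 kcal/mol reaction energy in electronic energy between the minima at the two ends of the path at ωB97M-V/def2-TZVP//B3LYP-D3(BJ)/def2-SVP in the gas phase. The same path has a 4.7 kcal/mol reaction energy in electronic energy between the minima at the two ends of the path at B3LYP-D3(BJ)/def2-SVP in the gas phase. The separated molecules give a 17.9 kcal/mol reaction energy in electronic energy between the separate, relaxed molecules of the two sides at ωB97M-V/def2-TZVP//B3LYP-D3(BJ)/def2-SVP in the gas phase. The blind forecast of 10.0 kcal/mol for the reaction energy in electronic energy between the separate, relaxed molecules of the two sides at ωB97M-V/def2-TZVP//B3LYP-D3(BJ)/def2-SVP in the gas phase proved 7.9 kcal/mol too low.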